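`Br[C:5]1=[CH:6][C@@H:7](c2ccccc2)[N:4]=[N:3][CH2:1]1>>Br[C:5](/[CH:6]=[CH:7]\c1ccccc1)=[CH2:1].[N:4]#[N:3]`

`COC(=O)O[C:5]1=[CH:6][C@H:7](c2ccccc2)[N:4]=[N:3][CH2:1]1>>COC(=O)O[C:5](/[CH:6]=[CH:7]\c1ccccc1)=[CH2:1].[N:4]#[N:3]`

The two reactions shown share their class: either one, taken from left to right as drawn, is a retro-Diels-Alder loss of dinitrogen from a 3,6-dihydropyridazine to a diene.

Same in both: the left-hand side is one molecule and the right-hand side two. In the bromo member and the methoxycarbonyloxy member alike, the left-hand molecule is a six-membered ring of four carbons and two adjacent nitrogens, and the right-hand side is dinitrogen plus an open-chain diene. Going round the ring: C1, C5, C6, C7, N4, N3, and back to C1. C1 is a methylene carbon, C5 and C6 share a double bond, N3 and N4 share a double bond, and C7 carries a phenyl group.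

On the right-hand side two ring bonds are gone: C7-N4 breaks and C1-N3 breaks. N3 and N4 stand as a separate molecule, and N3-N4 rises to a triple bond. In the diene, which runs C1, C5, C6, C7, C7-C6 rises to a double bond, C5-C1 rises to a double bond and C6-C5 drops to a single bond.

The one changed group is the one on C5: a bromine atom in the bromo member, and in the methoxycarbonyloxy member a methoxycarbonyloxy group bonded through an oxygen atom, with its carbonyl carbon and methyl group further off. On the left-hand side the group sits on an atom whose bonds change, in the ring between C1 and C6. On the right-hand side it is on C5 again, now an inner carbon of the diene, double-bonded to C1 and single-bonded to C6.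

Either member's reaction energy is a difference between the separate, relaxed molecules of the two sides: right-hand side less left-hand side; reaction energies are ranked with their signs, the more negative being the lower, and not ranked at 1.0 kcal/mol or less apart; at neither level is a structure relaxed again: reactants and products stand as optimised at B3LYP-D3(BJ)/def2-SVP; the four reaction energies are electronic energies, computed for the gas phase.

At B3LYP-D3(BJ)/def2-SVP the reaction energy of the bromo member is -31.2 kcal/mol and that of the methoxycarbonyloxy member -32.3 kcal/mol, so that the methoxycarbonyloxy member lies 1.1 kcal/mol lower.

Taken at ωB97M-V/def2-TZVP, the reaction energy is -36.3 kcal/mol in the bromo member's case and -36.2 kcal/mol in the methoxycarbonyloxy member's, 0.1 kcal/mol from each other: no lower member is named.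

The difference, the methoxycarbonyloxy member's reaction energy less the bromo member's, is what a formal exchange would cost or give: the methoxycarbonyloxy member's reaction forwards together with the bromo member's backwards.

The step from B3LYP-D3(BJ)/def2-SVP to ωB97M-V/def2-TZVP changes the reaction energy of the bromo member by -5.1 kcal/mol and that of the methoxycarbonyloxy member by -3.9 kcal/mol; that takes the difference from -1.1 kcal/mol to +0.1 kcal/mol: a change of 1.2 kcal/mol.

In this class, where 315 pairs of 253 reactions are counted, one reaction energy shifts by 4.5 kcal/mol and a pair's difference by 0.5 kcal/mol (median sizes); in eight pairs out of ten the difference changes by 1.2 kcal/mol at most; 240 pairs can be ranked at B3LYP-D3(BJ)/def2-SVP, and at ωB97M-V/def2-TZVP the ranking is unchanged in 201, reversed in none and lost, as too close, in 39; that count includes this pair.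

If the pair is a new one of this class, no correction is applied: the difference at B3LYP-D3(BJ)/def2-SVP is taken over at ωB97M-V/def2-TZVP, and eight times out of ten that misses by 1.2 kcal/mol or less; of the 240 ranked pairs the ranking survives in 201; single reaction energies are shifted at least twice as much, 4.5 kcal/mol against 0.5 kcal/mol in the median; the counts compare one setting with the other and give no verdict on either level.

In this pair the difference changes by 1.2 kcal/mol, within the rule's 1.2 kcal/mol; the ranking that can be given at B3LYP-D3(BJ)/def2-SVP, with the methoxycarbonyloxy member lower, is too close to call at ωB97M-V/def2-TZVP.

How often such an estimate holds was counted on some computed cases of the class; for further cases it may hold less often.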